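Question: for the ring closure `C=[C:9]=[N:2]/[N:3]=[N:4]/O>>C=[C:9]1[N:2]=[N:3][N:4]1O`, how does the computed barrier depend on the level at which the energy is evaluated?

Answer. The bonds change within a ring of four atoms at the saddle point, made up of C9, N2, N3 and N4. The reactant `C=[C:9]=[N:2]/[N:3]=[N:4]/O` is an open chain: a terminal methylene group is doubly bonded to C9, C9 is doubly bonded to N2, N2 is singly bonded to N3, and N3 is doubly bonded to N4, which carries the hydroxyl group. The product `C=[C:9]1[N:2]=[N:3][N:4]1O` is cyclic, with the methylene group still attached to C9 and the hydroxyl group still attached to N4. One bond forms: N4-C9 closes the ring. Within the chain, N2-C9 drops to a single bond, N3-N2 rises to a double bond, and N4-N3 drops to a single bond. No bond breaks.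

The saddle point and the minima on both sides of it were optimised at B3LYP-D3(BJ)/def2-SVP in the gas phase, and every other level enters as a single point on those geometries. Two things are open. What does going from the level of the geometries to each other level do to the barrier? And how high is the barrier at each of them?

One convention comes before the energies: unless something else is named, an energy here is an electronic energy at B3LYP-D3(BJ)/def2-SVP in the gas phase, and a barrier is counted from the minimum at the reactant end of the path.

The shifts come next, starting with the dispersion term alone: at B3LYP-D3(BJ)/def2-SVP, in electronic energy, the D3(BJ) dispersion term moves the barrier, counted from the minimum at the reactant end of the path, by 0.7 kcal/mol, which counts as about the same. Turning to the two levels with the other basis set, set against B3LYP-D3(BJ)/def2-SVP, M06-2X/def2-TZVP//B3LYP-D3(BJ)/def2-SVP raises the barrier, counted from the minimum at the reactant end of the path, by 2.6 kcal/mol, both in electronic energy in the gas phase. For the remaining level, set against B3LYP-D3(BJ)/def2-SVP, ωB97M-V/def2-TZVP//B3LYP-D3(BJ)/def2-SVP moves the barrier, counted from the minimum at the reactant end of the path, by 0.8 kcal/mol, which counts as about the same, both in electronic energy in the gas phase.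

Now the barriers themselves, in the same order of levels: on the geometries optimised at B3LYP-D3(BJ)/def2-SVP, the saddle point's and those of the minima on both sides, the barrier in electronic energy above the minimum at the reactant end of the path in the gas phase comes to 31.8 kcal/mol at B3LYP-D3(BJ)/def2-SVP, 32.4 kcal/mol at B3LYP/def2-SVP, 34.4 kcal/mol at M06-2X/def2-TZVP and 32.5 kcal/mol at ωB97M-V/def2-TZVP.

The reaction energies of the closure are taken separately. At the level of the geometries the calculation finds a 14.3 kcal/mol reaction energy in electronic energy between the minima at the two ends of the path at B3LYP-D3(BJ)/def2-SVP in the gas phase. With the dispersion term left out, the result is a 15.1 kcal/mol reaction energy in electronic energy between the minima at the two ends of the path at B3LYP/def2-SVP//B3LYP-D3(BJ)/def2-SVP in the gas phase. The next single point yields a 13.2 kcal/mol reaction energy in electronic energy between the minima at the two ends of the path at M06-2X/def2-TZVP//B3LYP-D3(BJ)/def2-SVP in the gas phase. The final single point comes out as an 11.4 kcal/mol reaction energy in electronic energy between the minima at the two ends of the path at ωB97M-V/def2-TZVP//B3LYP-D3(BJ)/def2-SVP in the gas phase.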